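Before us on the board: `CC(C)(C)[C@H:3](C)[c:2]1[n:1][o:6][c:4](=O)[o:5]1>>CC(C)(C)[C@H:3](C)[N:1]=[C:2]=[O:5].O=[C:4]=[O:6]`. The forecaster thought of N1-O6 straight away as the weakest bond in the ring. The step drawn here, read from left to right, is a loss of carbon dioxide from a dioxazolone to an isocyanate (the Lossen type).

Let us go over the drawing slowly. The ring has five atoms, C2, N1, O6, C4 and O5, and C4 carries a carbonyl oxygen outside the ring. C2 carries C3, a secondary carbon with a methyl group and a tertiary-butyl group. As drawn, C3-N1 forms, while C3-C2, N1-O6 and C4-O5 break. C4 and O6 depart with the carbonyl oxygen as carbon dioxide, and N1, C2 and O5 stay in the isocyanate.

The forecaster pictured one concerted event, with C3 shifting from C2 to N1 as the ring comes apart. It reasoned that a secondary carbon should migrate readily. The forecaster judged that this group should lower the cost of the shift. It also reasoned that heating alone should be enough for such a fragmentation. At the saddle point the forecaster pictured a bridged migrating carbon. C3-C2 should be stretched yet unbroken, and C3-N1 should still be long. The forecaster argued that cleavage of N1-O6 should run ahead of the shift and of the loss of carbon dioxide. The forecaster concluded that the saddle point should sit centrally on the overall path.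

We leave the reasoning there and turn to the calculation. Before any energy, we fix our terms: what follows is free energy (harmonic, 1 atm) at ωB97M-V/def2-TZVP on geometries from B3LYP-D3(BJ)/def2-SVP in the gas phase wherever nothing else is named, with each barrier counted from the minimum at the reactant end of the path. The saddle point itself is a true one, carrying a single imaginary frequency of 414i cm-1. How high is it? For this climb the calculation gives a barrier in free energy (harmonic, 1 atm) above the minimum at the reactant end of the path at ωB97M-V/def2-TZVP//B3LYP-D3(BJ)/def2-SVP in the gas phase that comes to 36.9 kcal/mol. The blind forecast of 32.0 kcal/mol for the barrier in free energy (harmonic, 1 atm) above the minimum at the reactant end of the path at ωB97M-V/def2-TZVP//B3LYP-D3(BJ)/def2-SVP in the gas phase lies 4.9 kcal/mol under the calculated value. The step as a whole carries a -47.5 kcal/mol reaction energy in free energy (harmonic, 1 atm) between the minima at the two ends of the path at ωB97M-V/def2-TZVP//B3LYP-D3(BJ)/def2-SVP in the gas phase.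

Now we look at the geometry, beginning with the new bond, C3-N1. The optimised saddle point has C3-N1 measuring 2.21 Å at the transition state, against C3-N1 measuring 1.44 Å at the product end of the path. The blind forecast of 2.10 Å for C3-N1 at the transition state is 0.11 Å shorter than the calculated value and counts as a hit.

Next comes the bond that C3 has to give up. The path opens with C3-C2 measuring 1.49 Å at the reactant end of the path and comes to C3-C2 measuring 1.57 Å at the transition state. The forecast of 1.90 Å for C3-C2 is 0.33 Å longer than the calculated value.

The two ring bonds still need a look. We start from N1-O6 measuring 1.41 Å at the reactant end of the path and C4-O5 measuring 1.39 Å. At the saddle point the pair stands at N1-O6 measuring 1.95 Å at the transition state and C4-O5 measuring 2.14 Å. Let us watch the motion across the saddle. Of the stretching of the four forming and breaking bonds in the imaginary mode, N1-O6 makes up 45%. Of the stretching of the four forming and breaking bonds in the imaginary mode, C4-O5 makes up 39%.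

Lengths alone leave us without a common scale, so we add one: by bond order is meant the Wiberg bond order in the IAO basis, by charge the IAO charge, at B3LYP-D3(BJ)/def2-SVP. Around C3, C3-N1 has covered 14% of the way to its product bond order at the transition state, and C3-C2 has covered 20% of the way to its product bond order. In the ring, N1-O6 has covered 66% of the way to its product bond order, and C4-O5 has covered 80% of the way to its product bond order. The guess that cleavage of N1-O6 would run ahead of the loss of carbon dioxide does not hold, since C4-O5 is further along. Two further bonds belong on the board, one in each departing fragment. Here the saddle point has C2-O5 with a bond order of 1.49 and O6-C4 with a bond order of 1.68. Along the path the bonds change in one stage.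

Where does all this put the saddle point on the path? On average the four forming and breaking bonds stand at 45% of their change in bond order at the transition state. The blind forecast that the transition state would be central holds: this is a central transition state.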